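The step is drawn as `[Rh+2:1]<-1<-2<-3<-4(<-[n:6]5c(nccc5-c5c(C(C)C)n[nH][cH:7]5)[NH:3]C5CCCCC5)(<-[c]5(C)[c]4(C)[c]1(C)[c-]3(C)[c]25C)[O:4]C(C(C)(C)C)=[O:2]>>[Rh+2:1]<-1<-2<-3<-45(<-[n:6]6c(ccnc6[NH:3]C6CCCCC6)-c6c(n[nH][c:7]56)C(C)C)(<-[O:4]=C(C(C)(C)C)[OH:2])<-[c]5([c-]1(C)[c]2([c]3(C)[c]45C)C)C`. The source of both energies and geometries is the neural network potential OrbMol v2. At the far end of the drawing, a cyclohexyl ring is attached to an amino nitrogen that carries H3, and this nitrogen sits on the pyrimidine ring, at the carbon next to N6. On the other side of N6, the neighbouring ring carbon holds a pyrazole ring. That pyrazole carries an isopropyl group on the carbon to one side of the link, and on the other side lies C7, which holds H7 and adjoins the pyrazole nitrogen bearing its own hydrogen. From the pyrimidine ring the walk passes through N6 and reaches Rh1. Arrows in the drawing mark atoms through which ligands lend electrons to the metal, and arrows from neighbouring carbons stand together for one side-on hold. The ligands of Rh1 at the start include pentamethylcyclopentadienyl and pivalate. The pivalate sits on Rh1 through O4. The drawing shows a metalation of an aromatic carbon by rhodium, with the proton passed to a bound carboxylate. By the drawing, Rh1-C7 and H7-O2 form, and C7-H7 breaks. The new bond to the metal closes a ring through Rh1, N6, the linked ring carbons and C7. At the start C7 touches Rh1, though the drawing shows no bond.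

How far does C7 stand from Rh1 along the path? How much of the transfer of H7 is done at the top? Does the metal keep N6 and O4 through the step? Does H3 stay near O4?

At the outset Rh1-C7 is 2.66 Å, at the top 2.24 Å, at the finish 2.02 Å. C7-H7 is 1.08 Å at the outset and 1.34 Å at the top, while H7-O2 runs from 1.30 Å at the top to 0.98 Å at the finish. The angle C7-H7-O2 measures 169° at the top. Rh1-N6 is 2.12 Å at the outset, 2.11 Å at the top and 2.14 Å at the finish. Rh1-O4 passes from 2.06 Å at the outset to 2.10 Å at the top and to 2.17 Å at the finish. At the top the angle N6-Rh1-C7 is 77°, at the finish 77°. H3···O4 is 2.0 Å at the outset, 2.1 Å at the top and 2.6 Å at the finish.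

The system is a singly charged cation, computed without a counterion. OrbMol v2 approximates ωB97M-V/def2-TZVPD, and a small network trained at this level on like steps corrected its electronic energies. The start is the form with one arm of the carboxylate free, and the cost of reaching it from the chelate is left out. Counting starts at the starting minimum, in gas-phase electronic energy. The step requires a climb of 9.4 kcal/mol to the saddle point. One starting conformer stands behind the barrier. The step ends 4.3 kcal/mol below its start, which leaves 13.7 kcal/mol for the reverse step. Electronic energies include no zero-point energy, while a hydrogen moves in this step.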